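Start with what is drawn. The reactant `C[Si](C)(C)C[C:8](=[CH2:9])/[CH:3]=[CH:5]\[CH3:6]` is a conjugated diene. C8 carries the methylene end C9 and a methylene group that bears the trimethylsilyl group. C8 is joined to C3, C3 is doubly bonded to C5, and C5 carries the methyl carbon C6, which holds H6. The product is `C[Si](C)(C)C/[C:8]([CH3:9])=[CH:3]/[CH:5]=[CH2:6]`. To get from one drawing to the other, H6-C6 breaks and H6-C9 forms. The two double bonds shift along the chain: C6-C5 rises to a double bond and C3-C8 rises to a double bond, whereas C5-C3 drops to a single bond and C8-C9 drops to a single bond. The silicon group is attached neither to C6 nor to C9.

From the structures alone, the forecaster pictured a hydrogen passed from one end of the diene to the other through a cyclic array of the reacting atoms. The forecaster reasoned that bond breaking and bond making are coupled through one cyclic flow of electrons, so that neither should run clear of the other. The path was expected to go smoothly through a single transition state, and no plateau was expected on the way. The forecaster thought that trading the two alkenes of the reactant for those of the product should leave the energies of the two ends close. The transition state should then lie near the middle, and the hydrogen should be about equally distant from its two carbons. For the height, the forecaster argued that the cost should come mainly from stretching a strong bond to hydrogen. The silicon-bearing group was expected to act as a mild alkyl-like substituent with only a slight effect on the barrier.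

Now to the computed path, followed from the reactant end. Two conventions come beforehand. For the energies, barriers are counted from the minimum at the reactant end of the path; unless something else is named they are given in electronic energy, in the gas phase, at B3LYP-D3(BJ)/def2-SVP. For the bonding, charges are IAO charges and bond orders are Wiberg bond orders in the IAO basis.

What to look at near the start is where H6 stands between its two carbons: at 3% of the stretch of the path in which the bonds change the electronic energy at B3LYP-D3(BJ)/def2-SVP in the gas phase is 12.9 kcal/mol above the minimum at the reactant end of the path, with H6-C9 at 2.03 Å (bond order 0.05), H6-C6 at 1.11 Å (0.90).

Next comes the top of the path. The calculation finds a barrier in electronic energy above the minimum at the reactant end of the path at B3LYP-D3(BJ)/def2-SVP in the gas phase that comes to 32.7 kcal/mol. A single-point energy on the same geometry yields a barrier in electronic energy above the minimum at the reactant end of the path at ωB97M-V/def2-TZVP//B3LYP-D3(BJ)/def2-SVP in the gas phase that comes to 36.9 kcal/mol. On the height, the blind forecast of 33.0 kcal/mol for the barrier in electronic energy above the minimum at the reactant end of the path at B3LYP-D3(BJ)/def2-SVP in the gas phase came out 0.3 kcal/mol too high, which counts as a hit.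

Where along the bond changes does this top lie? The blind forecast that the transition state would be central holds: judged by how far the bond changes have come, the transition state is central.

The same two bonds to H6 are the thing to check near the product end, where at 97% of the stretch of the path in which the bonds change the electronic energy at B3LYP-D3(BJ)/def2-SVP in the gas phase is 13.7 kcal/mol above the minimum at the reactant end of the path, with H6-C9 at 1.11 Å (bond order 0.89), H6-C6 at 2.02 Å (0.05).

That leaves the sequence of the two bonds to hydrogen and the shape of the path. As for the sequence, the blind forecast that the two bonds would change together along the path holds: along the path H6-C6 and H6-C9 change together. The forecast that the path would run in one stage holds: along the path the bonds change in one stage.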